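`C[C@]1(c2ccc(F)cc2)C[C@@H:8]2[C:4](=O)[O:3][C@H:2]1[CH:6]=[CH:5]2>>O=[C:4]=[O:3].C[C@]1(c2ccc(F)cc2)C[CH:8]=[CH:5][CH:6]=[CH:2]1`

`CN(C)C(=O)[C@]1(C)C[C@H:8]2[C:4](=O)[O:3][C@@H:2]1[CH:6]=[CH:5]2>>O=[C:4]=[O:3].CN(C)C(=O)[C@]1(C)C[CH:8]=[CH:5][CH:6]=[CH:2]1`

The two reactions drawn here belong to one class: read from left to right, each is a retro-Diels-Alder loss of carbon dioxide from the bicyclic adduct of a 2-pyrone and an alkene.

One substituent separates the two structures: the quaternary ring carbon, which bears a methyl group in both, also bears a 4-fluorophenyl group in the 4-fluorophenyl member and a dimethylcarbamoyl group, attached through its carbonyl carbon, in the dimethylcarbamoyl member. The ring skeleton and the labelled atoms are common to both. Each reactant is a bicyclic lactone whose bridged framework is made of six-membered rings. The bridgehead carbons are C2 and C8, and three bridges join them. The lactone bridge holds the carbonyl carbon C4, bound to C8, and the ring oxygen O3, bound to C2. The alkene bridge holds C5, bound to C8, and C6, bound to C2. The third bridge holds a methylene group on C8 and the quaternary carbon on C2. In both members two bonds break, C8-C4 and C2-O3, and no new bond forms between atoms that were unbound. C8-C5 rises to a double bond, as does C6-C2; O3-C4 also rises to a double bond, and C5-C6 drops to a single bond. The changed group stands on the quaternary carbon, the direct neighbour of C2, an atom that loses a bond. The products are carbon dioxide, from the lactone bridge, and a cyclohexadiene that keeps the quaternary carbon with its methyl group and the varied group.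

Which barrier is the lower is said only for gaps over 1.0 kcal/mol; both media use one set of geometries, optimised in the gas phase; both members' barriers are counted from the reactant at its lowest located minimum; every barrier below is an electronic energy at B3LYP-D3(BJ)/def2-SVP.

In the gas phase, the 4-fluorophenyl member has a barrier of 31.9 kcal/mol and the dimethylcarbamoyl member one of 34.6 kcal/mol: the two lie 2.7 kcal/mol apart, and the 4-fluorophenyl member has the lower barrier.

The barriers in a conductor-like polarizable continuum model of acetonitrile are 29.9 kcal/mol for the 4-fluorophenyl member and 32.5 kcal/mol for the dimethylcarbamoyl member: the two lie 2.6 kcal/mol apart, and the 4-fluorophenyl member has the lower barrier.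

The 4-fluorophenyl member's barrier moves by -2.0 kcal/mol from the gas phase to the conductor-like model of acetonitrile, the dimethylcarbamoyl member's by -2.1 kcal/mol; the dimethylcarbamoyl member's barrier less the 4-fluorophenyl member's makes a gap of +2.7 kcal/mol before the change and of +2.6 kcal/mol after, a move of 0.1 kcal/mol.

For the 115 pairs counted in this class, which 117 reactions make up, the sizes of the moves have these medians: 2.1 kcal/mol for a barrier, 0.3 kcal/mol for a gap; for eight of ten gaps the move is 0.5 kcal/mol or less; of the 26 pairs with a called gap in the gas phase the order is the same in the conductor-like model of acetonitrile for 23, the other way round for none and too close to call for 3; this pair is among those counted.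

For a further pair of this class, the estimate of the gap in the conductor-like model of acetonitrile is the gap in the gas phase, to within 0.5 kcal/mol in eight cases of ten; against a gap's 0.3 kcal/mol, a barrier's own median move is 2.1 kcal/mol: twice as much or more; these numbers are on the change of medium alone, not on how true the continuum model is.

This pair's gap moves by 0.1 kcal/mol, within the allowance of 0.5 kcal/mol; the 4-fluorophenyl member has the lower barrier in the gas phase and in the conductor-like model of acetonitrile alike: the order holds.

How often such an estimate holds was counted on some computed cases of the class; for further cases it may hold less often.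

Outside that comparison, on the same geometries, the more reliable ωB97M-V/def2-TZVP gives gas-phase barriers of 39.2 kcal/mol for the 4-fluorophenyl member and 42.8 kcal/mol for the dimethylcarbamoyl member.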